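`CN1[CH2:8][C:1](Cl)=[C:3](C)[CH2:6]1>>Cn1[cH:8][c:1](Cl)[c:3](C)[cH:6]1.[H][H]`

`CC(C)[C:1]1=[C:3](C)[CH2:6]N(C)[CH2:8]1>>CC(C)[c:1]1[c:3](C)[cH:6]n(C)[cH:8]1.[H][H]`

One class holds both reactions shown: taken from left to right as drawn, either one is a loss of dihydrogen from a five-membered ring (a 1,4-elimination across the ring).

The one change between the two structures is the group on C1: a chlorine atom in the chloro member, an isopropyl group in the isopropyl member. The left-hand side of each reaction is one molecule, a five-membered ring of a nitrogen atom and four carbon atoms. In this ring C8 and C6 are methylene carbons bonded to the nitrogen, and C1 and C3 share the double bond. The right-hand side of each reaction is two molecules: the ring, with one hydrogen atom left on each of C8 and C6, and dihydrogen. The bond changes are the same in both members. H8-H6 is the new bond, the one of the dihydrogen molecule. H8-C8 and C6-H6 are lost. Within the ring, C8-C1 rises to a double bond, C3-C6 rises to a double bond, and C1-C3 drops to a single bond. On both sides of each reaction the group stands on C1, an atom of the bonds C8-C1 and C1-C3. C1 is bonded to C8, the carbon of the broken H8-C8, and C3 separates it from C6, the carbon of the broken C6-H6.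

Which member has the lower, that is the more negative, reaction energy is said only for differences above 1.0 kcal/mol; neither the kind of energy nor the medium changes: each number is an electronic reaction energy in the gas phase; either member's reaction energy is a difference between the separate, relaxed molecules of the two sides: right-hand side less left-hand side; at neither level is a structure relaxed again: reactants and products stand as optimised at B3LYP-D3(BJ)/def2-SVP.

At B3LYP-D3(BJ)/def2-SVP, 8.2 kcal/mol is computed as the reaction energy of the chloro member, 6.8 kcal/mol as that of the isopropyl member; the difference comes to 1.4 kcal/mol, and the lower value belongs to the isopropyl member.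

For the reaction energy at ωB97M-V/def2-TZVP the calculation returns 9.8 kcal/mol for the chloro member and 8.7 kcal/mol for the isopropyl member; the two differ by 1.1 kcal/mol, with the isopropyl member the lower.

Subtracting the chloro member's reaction energy from the isopropyl member's gives the energy of a formal exchange: the isopropyl member's reaction forwards, the chloro member's backwards.

The shifts from B3LYP-D3(BJ)/def2-SVP to ωB97M-V/def2-TZVP are +1.6 kcal/mol (the chloro member) and +1.9 kcal/mol (the isopropyl member); the difference between the two changes by 0.3 kcal/mol, from -1.4 kcal/mol to -1.1 kcal/mol.

For 213 pairs from 178 reactions of the class, 0.1 kcal/mol is the median size of a difference's change, 1.5 kcal/mol that of a reaction energy's shift; in eight pairs out of ten the change is 0.3 kcal/mol or less; of 88 pairs with a lower member at B3LYP-D3(BJ)/def2-SVP, that member is still the lower at ωB97M-V/def2-TZVP in 83, the other one in none, and the call is too close in 5; that count includes this pair.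

For a pair of the class that was not counted, take the difference at ωB97M-V/def2-TZVP to be its value at B3LYP-D3(BJ)/def2-SVP: within 0.3 kcal/mol of that value eight times out of ten; in 83 of the 88 ranked pairs the lower member stays the same; for a single reaction energy the median shift is 1.5 kcal/mol, two times the difference's 0.1 kcal/mol or more; agreement between the two settings is counted; the accuracy of either level is a separate matter.

For this pair the rule is off by 0.3 kcal/mol, a miss within the 0.3 kcal/mol that covers eight pairs in ten; the isopropyl member stays the lower member, at B3LYP-D3(BJ)/def2-SVP and at ωB97M-V/def2-TZVP.

How often such an estimate holds was counted on some computed cases of the class; for further cases it may hold less often.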